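Which bonds have to be made and broken in `O=c1o[cH:2][cH:3][c:1](C(F)(F)F)[cH:9]1.C[C:5]#[C:6]C>>C[C:5]1=[C:6](C)[C@@H:2]2OC(=O)[C@H:9]1[C:1](C(F)(F)F)=[CH:3]2`, and what does each molecule bring to the step?

The step drawn here, read from left to right, is a Diels-Alder reaction of a 2-pyrone with an alkyne.

C9-C5 and C2-C6 are the two bonds that have to be made, and none has to be broken: no atom leaves its partner anywhere in the drawing. Take the molecules in turn. The pyrone `O=c1[cH:9][c:1](C(F)(F)F)[cH:3][cH:2]o1` is a six-membered ring of five carbons and one oxygen, with a carbonyl group on a carbon next to that oxygen. C2 stands on the other side of the ring oxygen and carries a hydrogen. C9 is bonded to the carbonyl carbon and also carries a hydrogen. Between these two lie C3, with a hydrogen, and C1, with the trifluoromethyl group. The alkyne `C[C:5]#[C:6]C` has its triple bond between C5 and C6, and each of these carbons bears a methyl group.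

The product `C[C:5]1=[C:6](C)[C@H:2]2[CH:3]=[C:1](C(F)(F)F)[C@@H:9]1C(=O)O2` is bicyclic, with C2 and C9 as its bridgeheads. Three bridges link them: C6 and C5; C3 and C1; and the ring oxygen with the carbonyl carbon. C3-C2 drops to a single bond, C9-C1 drops to a single bond, and C1-C3 rises to a double bond. C5-C6 is drawn triple in the alkyne and double in the product. C2 now has a hydrogen, the ring oxygen, C3 and C6 as neighbours; C9 has a hydrogen, the carbonyl carbon, C1 and C5.

The energies are electronic, in the gas phase; reaction energies are differences between the separate, relaxed molecules of the two sides; both levels are run on one set of geometries, from B3LYP-D3(BJ)/def2-SVP.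

The reaction energy of this step is -37.4 kcal/mol at B3LYP-D3(BJ)/def2-SVP, -39.8 kcal/mol at ωB97M-V/def2-TZVP: the reaction energy shifts by -2.4 kcal/mol.

Among the 389 steps counted for this class, the median shift is -2.1 kcal/mol and eight of ten fall between -3.2 kcal/mol and -1.2 kcal/mol; this step is among those counted and lies inside that span.

With a further step of this class in hand, take 2.1 kcal/mol off the value at B3LYP-D3(BJ)/def2-SVP, and the result estimates its reaction energy at ωB97M-V/def2-TZVP, with a margin of 1.1 kcal/mol (how far the span above reaches from its median); what the margin covers is the shift's spread among the counted steps, not the error of either level.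

Worked on this step, -37.4 kcal/mol less 2.1 kcal/mol makes -39.5 kcal/mol; the value computed at ωB97M-V/def2-TZVP is -39.8 kcal/mol; 0.3 kcal/mol apart, inside the margin.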